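`C[C:2](C)=[S+:7][O-:6].C[C:8]#[C:9]c1cccc(C#N)c1`

The bonds of this step change in a ring of five reacting atoms at the transition state, C2, S7, O6, C8 and C9, and the reaction as drawn is `C[C:2](C)=[S+:7][O-:6].C[C:8]#[C:9]c1cccc(C#N)c1>>C[C:2]1(C)[S:7][O:6][C:8](C)=[C:9]1c1cccc(C#N)c1`. The three-atom unit of that ring comes from `C[C:2](C)=[S+:7][O-:6]`. In this reactant C2 carries two methyl groups and is doubly bonded to S7, and S7 carries a formal positive charge and a single bond to O6, which carries a formal negative charge. The two-atom unit comes from the alkyne `C[C:8]#[C:9]c1cccc(C#N)c1`, with the triple bond C9-C8 between its two reacting carbons. C8 carries a methyl group, and C9 carries a benzene ring with a cyano group in the meta position.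

Two bonds form. C2-C9 joins the dimethyl carbon to the alkyne carbon with the benzene ring, and O6-C8 joins the oxygen to the alkyne carbon with the methyl group. C2-S7 drops to a single bond. C9-C8 drops to a double bond. S7-O6 is drawn as a single bond on both sides. The formal charges on S7 and O6 are absent from the product `C[C:8]1=[C:9](c2cccc(C#N)c2)[C:2](C)(C)[S:7][O:6]1`. This product holds a five-membered ring that runs C2, S7, O6, C8, C9 and back to C2. As drawn, C2 has four single bonds, to its two methyl groups, S7 and C9. C8 has its methyl group, O6 and the double bond to C9, and C9 has the benzene ring, C2 and that same double bond. The cyano group stands outside the bonds that change.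

Each number in a solvent rests on single points at the gas-phase geometries, in electronic energy at B3LYP-D3(BJ)/def2-SVP, and is set against the gas phase; the barrier is counted from the complex of the two partners; up to 0.5 kcal/mol counts as about the same. The calculation finds a barrier of 23.3 kcal/mol in the gas phase. The bonds that close the ring at this saddle point are C2-C9 and O6-C8. In the conductor-like model acetonitrile raises the barrier by 1.6 kcal/mol and toluene raises it by 0.8 kcal/mol. In SMD acetonitrile raises the barrier by 1.4 kcal/mol and toluene raises it by 0.5 kcal/mol: the second counts as about the same as in the gas phase. Which of the two continuum models is used, the conductor-like one or SMD, moves the barrier by no more than 0.5 kcal/mol for either solvent. The charges are IAO charges. The labelled atoms are C2, S7 and O6 of the sulfur-bearing reactant and C8 and C9 of the alkyne, and at them C2-C9 and O6-C8 form, C2-S7 drops to a single bond and C9-C8 drops to a double bond, with S7-O6 drawn single on both sides. Signs aside, the labelled atoms bear 0.31 e less charge at the transition state than at the reactant end of the path. Take 100 steps computed alike whose labelled atoms bear over 0.10 e less charge, signs aside, at the transition state: acetonitrile in the conductor-like model lowers the barrier in 30 of them, leaves it about the same in 35 and raises it in 35; this step is among the 35 with the higher barrier; in SMD acetonitrile raises this step's barrier. A basis as small as def2-SVP describes oxidised sulfur poorly. This step's gas-phase barrier is better taken from ωB97M-V/def2-TZVP, which on the same geometries gives 30.6 kcal/mol.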